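`C[C:4]([CH3:6])=[CH:7][C-:10](C)[N+:1]#[C:2]c1c(F)c(F)c(F)c(F)c1F>>C[C:4](=[CH2:6])/[CH:7]=[C:10](C)\[N:1]=[CH:2]\c1c(F)c(F)c(F)c(F)c1F`

`CC(C)[C:2]#[N+:1][C-:10](C)[CH:7]=[C:4](C)[CH3:6]>>CC(C)/[CH:2]=[N:1]/[C:10](C)=[CH:7]\[C:4](C)=[CH2:6]`

The two reactions shown share their class: either one, taken from left to right as drawn, is a [1,6] shift of hydrogen from a methyl group, cis to the dipole on the far carbon of the vinyl group, to the nitrile carbon of a C-vinyl nitrile ylide, giving a 2-azatriene.

The single change between the two structures is the group on C2: a pentafluorophenyl ring in the pentafluorophenyl member, an isopropyl group in the isopropyl member. On the left-hand side of each reaction stands the nitrile ylide, with a formal positive charge on N1 and a formal negative charge on C10. Its nitrile unit has a carbon-nitrogen triple bond. C10 bears a methyl group and is joined to the vinyl unit C7=C4, and C4 bears two methyl groups, one of which is C6, the carbon that carries H6. On the right-hand side of each reaction stands the azatriene, which has no formal charges. In both members, C2-H6 forms and C6-H6 breaks, leaving C6 as a methylene end. C6-C4 rises to a double bond, C7-C10 rises to a double bond, and C4-C7 drops to a single bond. The carbon-nitrogen triple bond of the left-hand side appears as a carbon-nitrogen double bond on the right-hand side. The varied group sits directly on C2, an atom whose bonds change. On the left-hand side, C2 is the nitrile carbon; on the right-hand side, it is the carbon that bears H6. C2 and C6 are the two ends of the chain C2, N1, C10, C7, C4, C6.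

In the solvent model no structure is relaxed again: reactants and products stand as optimised in the gas phase; a reaction energy is, for both members, the difference between the reactant and the product, each at its lowest located minimum, left-hand side subtracted from right-hand side; a difference of 1.0 kcal/mol or less is too close to call; above that, the lower reaction energy is the more negative or less positive one; the reaction energies compared are electronic ones, from the single level B3LYP-D3(BJ)/def2-SVP.

In the gas phase the reaction energy of the pentafluorophenyl member is -23.9 kcal/mol and that of the isopropyl member -22.6 kcal/mol, so that the pentafluorophenyl member lies 1.3 kcal/mol lower.

The pentafluorophenyl member's reaction energy in a conductor-like polarizable continuum model of toluene amounts to -23.7 kcal/mol, the isopropyl member's to -22.5 kcal/mol, so that the pentafluorophenyl member lies 1.2 kcal/mol lower.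

On paper, the isopropyl member's reaction forwards and the pentafluorophenyl member's backwards add up to an exchange, whose energy is the isopropyl member's reaction energy less the pentafluorophenyl member's.

The step from the gas phase to the conductor-like model of toluene changes the reaction energy of the pentafluorophenyl member by +0.2 kcal/mol and that of the isopropyl member by +0.1 kcal/mol; the difference was +1.3 kcal/mol and becomes +1.2 kcal/mol: a change of 0.1 kcal/mol.

In this class, where 123 pairs of 113 reactions are counted, by size, reaction energies shift by 0.2 kcal/mol in the median and differences change by 0.2 kcal/mol; eight in ten differences change by no more than 0.3 kcal/mol; 88 pairs can be ranked in the gas phase, and in the conductor-like model of toluene the ranking is unchanged in 82, reversed in none and lost, as too close, in 6; this pair was itself counted for the class.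

Given a further pair from this class, carry the difference in the gas phase over unchanged; eight times out of ten the difference in the conductor-like model of toluene lies within 0.3 kcal/mol of that; of the 88 ranked pairs the ranking survives in 82; single reaction energies are shifted no more than differences in this class: 0.2 kcal/mol against 0.2 kcal/mol in the median; the accuracy of the continuum model is not what these counts test.

Carried over unchanged, this pair's difference would be off by 0.1 kcal/mol, within the 0.3 kcal/mol allowed; in the gas phase as in the conductor-like model of toluene, the lower reaction energy belongs to the pentafluorophenyl member.

How often such an estimate holds was counted on some computed cases of the class; for further cases it may hold less often.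

With the geometries unchanged, a better level, ωB97M-V/def2-TZVP, gives gas-phase reaction energies of -25.0 kcal/mol for the pentafluorophenyl member and -26.0 kcal/mol for the isopropyl member. By those values the two reaction energies are too close to rank. In toluene, by the same solvent shifts as above, they become -24.8 kcal/mol for the pentafluorophenyl member and -25.9 kcal/mol for the isopropyl member, so there the isopropyl member has the lower reaction energy, the reverse of the order found above.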